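`[Cl:9][C:4][Cl:2].FC(F)C[C:5]#[CH:3]>>FC(F)C[C:5]1=[CH:3][C:4]1([Cl:9])[Cl:2]`

`[Cl:9][C:4][Cl:2].COC(=O)CC[C:5]#[CH:3]>>COC(=O)CC[C:5]1=[CH:3][C:4]1([Cl:9])[Cl:2]`

The two reactions shown share their class: either one, taken from left to right as drawn, is an addition of a singlet carbene to an alkyne (a cyclopropene forms).

The single change between the two drawings: the difluoromethyl member carries a difluoromethyl group where the (methoxycarbonyl)methyl member carries a (methoxycarbonyl)methyl group. Left-hand side of each member: two separate molecules. One is the carbene, with C4 carrying Cl2 and Cl9. The other is a terminal alkyne, with C3 holding its hydrogen, triple-bonded to C5, and C5 carrying a methylene. Right-hand side of each member: one molecule, the cyclopropene. The labels run alike in both members, and the bond changes are the same in both. New on the right are C4-C3 and C4-C5. That closes a three-membered ring. C3-C5 is drawn triple on the left and double on the right. No drawn bond is gone. The changed group sits on the methylene, and the methylene sits on C5. Note for later: the group is on no atom whose bonds change and next to none. It is further off, with the methylene between it and C5, on the left-hand alkyne and on the right-hand ring alike.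

A difference of 1.0 kcal/mol or less is too close to call; above that, the lower reaction energy is the more negative or less positive one; for both members the reaction energy is taken between the separate, relaxed molecules of the two sides, right-hand side less left-hand side; neither kind of energy has structures of its own: structures and harmonic frequencies are those of B3LYP-D3(BJ)/def2-SVP; what is compared throughout is the reaction energy at B3LYP-D3(BJ)/def2-SVP in the gas phase; each free energy is that of ideal gases at 1 atm and 298.15 K; a product that is one molecule has less free motion than the two reactants had, and only the free energy counts that loss of entropy.

The difluoromethyl member's reaction energy in electronic energy amounts to -71.7 kcal/mol, the (methoxycarbonyl)methyl member's to -74.8 kcal/mol: a difference of 3.1 kcal/mol, and the (methoxycarbonyl)methyl member lies lower.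

In free energy the reaction energy of the difluoromethyl member is -56.3 kcal/mol and that of the (methoxycarbonyl)methyl member -57.4 kcal/mol, so that the (methoxycarbonyl)methyl member lies 1.1 kcal/mol lower.

On paper, the (methoxycarbonyl)methyl member's reaction forwards and the difluoromethyl member's backwards add up to an exchange, whose energy is the (methoxycarbonyl)methyl member's reaction energy less the difluoromethyl member's.

On going from electronic energy to free energy the reaction energy of the difluoromethyl member shifts by +15.4 kcal/mol, the one of the (methoxycarbonyl)methyl member by +17.4 kcal/mol; with its sign, the difference is -3.1 kcal/mol before and -1.1 kcal/mol after the change, 2.0 kcal/mol apart.

For 177 pairs from 135 reactions of the class, one reaction energy shifts by 15.8 kcal/mol and a pair's difference by 0.5 kcal/mol (median sizes); in eight pairs out of ten the difference changes by 1.0 kcal/mol at most; of 79 pairs with a lower member in electronic energy, that member is still the lower in free energy in 53, the other one in none, and the call is too close in 26; that count includes this pair.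

For a pair of the class that was not counted, carry the difference in electronic energy over unchanged; eight times out of ten the difference in free energy lies within 1.0 kcal/mol of that; the lower member stays the lower in 53 of 79 pairs that can be ranked; the 0.5 kcal/mol of a difference compares with 15.8 kcal/mol for a reaction energy on its own: at least double; agreement between the two settings is counted; the accuracy of the harmonic treatment is a separate matter.

Carried over unchanged, this pair's difference would be off by 2.0 kcal/mol, outside the 1.0 kcal/mol allowed; in electronic energy as in free energy, the lower reaction energy belongs to the (methoxycarbonyl)methyl member.

How often such an estimate holds was counted on some computed cases of the class; for further cases it may hold less often.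

The electronic reaction energies are better taken from ωB97M-V/def2-TZVP, which on the same geometries gives -66.3 kcal/mol for the difluoromethyl member and -67.6 kcal/mol for the (methoxycarbonyl)methyl member. In free energy, by the same corrections as above, they become -50.9 kcal/mol for the difluoromethyl member and -50.2 kcal/mol for the (methoxycarbonyl)methyl member, so there the two reaction energies are too close to rank.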